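How far along its path does the saddle point of this step lie, and where does it stand among the steps of its class? The answer opens at the reactant end of the path, where every bond is still as drawn on the left of this reaction: `CC[C:2](C(=O)OC)=[N+:3]=[N-:6].C1[CH:9]=[CH:1]1>>CC[C@:2]1(C(=O)OC)[N:3]=[N:6][C@H:1]2C[C@@H:9]12`. The step drawn here, read from left to right, is a 1,3-dipolar cycloaddition of a diazo compound to an alkene.

On the left stand two molecules. The diazo compound `CC[C:2](C(=O)OC)=[N+:3]=[N-:6]` holds a chain of three reacting atoms: C2, N3 and N6. C2 is joined to N3 by a double bond and N3 to N6 by another; N3 carries a formal positive charge, and N6, the terminal atom, a formal negative charge. C2 bears an ethyl group and a methyl ester group, the ester attached through its carbonyl carbon. The alkene `C1[CH:9]=[CH:1]1` is cyclopropene. Its double bond is C9-C1, each of these two carbons bears one hydrogen, and each is joined to the same methylene carbon, which closes a ring of three atoms.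

Two bonds form in this step: C2-C9 and N6-C1. The two ends of the diazo chain attach to the two carbons of the alkene double bond. C2-N3 drops to a single bond, and C9-C1 drops to a single bond. N3-N6 is drawn double on both sides of the reaction. Nothing is drawn as broken, and every atom of both molecules stays in the product. At the saddle point the reacting atoms C2, N3, N6, C1 and C9 form a ring of five atoms.

The right side of the reaction is `CC[C@:2]1(C(=O)OC)[N:3]=[N:6][C@H:1]2C[C@@H:9]12`. There C2 bears the ethyl group, the ester group, N3 and C9, and it carries no hydrogen. N3 and N6 stand between C2 and C1, joined to each other by a double bond. C1 and C9 each keep their hydrogen and stay joined to the methylene carbon. The ring of three atoms remains, and it shares C9-C1 with the new ring. C2, C1 and C9 are all drawn as stereocentres.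

Energies are electronic, at B3LYP-D3(BJ)/def2-SVP in the gas phase, counted from the complex of the two partners; how far a bond has come means the share made of its change in Wiberg bond order between the path's two ends. The step has a barrier of 11.9 kcal/mol and a reaction energy of -47.1 kcal/mol. The saddle point in numbers: C2-C9 2.29 Å (bond order 0.27) and N6-C1 2.32 Å (bond order 0.26). The 657 steps of its class, computed alike, have a median of 34% for how far the two forming bonds have come at the saddle point, and eight of ten lie between 27% and 39%; here it is 26% on the mean: this step lies at the lower edge of that span, within a point of its end. Halved at the median of their reaction energies, -23.3 kcal/mol, these steps show a median of 32% at the saddle points of the more downhill half and of 37% in the other half: in this class the bonds have come less far at the saddle points of the more downhill steps; this step is of the more downhill half. Beside two other classes computed alike, from the most downhill on, each with its median reaction energy and the median of how far the bonds have come at its saddle points: 67 steps of the kind an allylboration of an aldehyde: -36.4 kcal/mol, 38%; this step's own class, 657 steps: -23.3 kcal/mol, 34%; 71 steps of the kind a 1,3-dipolar cycloaddition of nitrous oxide to an alkene: +0.9 kcal/mol, 42%. Within 7 points of the median of this step's class: there lie eight of ten or more of its steps, and so much a next step of the class has to allow for; less far the more downhill that next step is. B3LYP-D3(BJ)/def2-SVP puts this step's reaction energy too high: on the same geometries ωB97M-V/def2-TZVP gives -54.9 kcal/mol. At ωB97M-V/def2-TZVP the median reaction energy for this step's class would be about -31 kcal/mol in place of -23.3 kcal/mol. At ωB97M-V/def2-TZVP the median reaction energy for the 1,3-dipolar cycloaddition of nitrous oxide to an alkene would be about -5 kcal/mol in place of +0.9 kcal/mol, so over half of the steps counted for it are downhill, not uphill.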